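How high is the barrier for `c1ccc(c(Cn2cc(c3c2ncnc3/[NH+:4]=[C:7](\C)c2ccc(F)cc2)C#N)c1)C.c1[nH:1][c:9](C)[cH:8]c1.O(c1ccccc1)P([O-])(Oc1ccccc1)=O>>C(c1cn(Cc2ccccc2C)c2c1c([NH:4][C@@:7]([C@H:8]1C=C[NH+:1]=[C:9]1C)(C)c1ccc(cc1)F)ncn2)#N.c1cccc(OP([O-])(=O)Oc2ccccc2)c1`, and how long is the forming C7-C8 bond at the saddle point?

The forecaster thought that C7 of the protonated ketimine would be the electrophile. It reasoned that several features would raise the barrier. The beta position C8 was expected to be less nucleophilic than the free alpha position of the pyrrole. The methyl group on C9 was expected to help carry the charge developing at C9 and N1. The forecaster judged that C7 would be hard to reach as a fully substituted centre. Its charge was expected to spread into the fluorophenyl ring and soften the electrophile, while the cyano-substituted heteroaryl group on N4 should restore part of that electrophilicity. The pyrrole ring would also give up its aromatic character. The forecaster pictured the phosphate anion pulling hard on the iminium proton, and it reasoned that this would stabilise the ion pair and tame the electrophile further. Charge separation would then have to be rebuilt in the pyrrolium, but binding to both protons should offset part of that cost. It expected a fairly late transition state, and it expected the fully substituted C7 to keep the forming bond long.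

That reasoning came from the drawings alone, so let us now go through the calculation patiently.

The drawing shows an addition of an indole or pyrrole to an iminium ion, with a phosphate beside both.

OrbMol v2 (a neural network potential) provided both energies and geometries.

The measure is gas-phase electronic energy, from the minimum at the start of the path, unless noted; in that minimum the molecules lie together as one complex.

Let us take the energies now and the bonds afterwards. The balance of the step is a 4.8 kcal/mol reaction energy between the two end minima, the products staying together as an ion pair. At the saddle point the step has a barrier that comes to 14.8 kcal/mol. The blind forecast of 17.0 kcal/mol for the barrier lay 2.2 kcal/mol too high. The path was traced from one initial conformer.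

Now turn to the bonds. The bond orders are Wiberg values, taken from GFN2-xTB. Look at the drawn product for a moment. C7-C8 forms there, C7-N4 becomes single, C8-C9 turns into a single bond, and C9-N1 turns into a double bond. As drawn, C8 keeps its hydrogen and N1 carries the positive charge. The diphenyl phosphate stands unchanged on both sides of the arrow. The new bond in the product shows C7-C8 at 1.61 Å at the product end of the path.

Now compare that picture with the saddle point, which shows C7-N4 with a bond order of 1.27 at the saddle and C8-C9 with a bond order of 1.26. The same structure has C9-N1 with a bond order of 1.40 and C7-C8 with a bond order of 0.33. Its forming bond gives a C7-C8 distance of 2.17 Å in the transition state. The forecast of 2.10 Å for C7-C8 ended up 0.07 Å too short. The potential stands in for ωB97M-V/def2-TZVPD. The energy of the saddle point was raised by four tenths of a kcal/mol, a shift fitted to DFT on like steps.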